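Bonds to make and break, read off `C[O:7][C:1](C)(N)[CH:3](C)[OH:5]>>C[O:7][CH:3](C)[C:1](C)(N)[OH:5]`: C1-O5 and C3-O7 form, C1-O7 and C3-O5 break. The class of this step gathers steps that start from one molecule, drawn from two public data sets and recomputed alike, in each of which, as here, two carbon-oxygen bonds form and two carbon-oxygen bonds break. For the class it counts which bonds change and which of them share an atom, nothing else in the molecule; no member has more than 9 non-hydrogen atoms. The reactant is one open-chain molecule of eight non-hydrogen atoms, built on two bonded carbons, C1 and C3. C1 has no hydrogen: it bears a methyl group, an amino group and the methoxy oxygen O7. C3 bears a methyl group, one hydrogen and the hydroxyl oxygen O5. Oxygen and nitrogen therefore share C1, while C3 has oxygen as its only heteroatom. O7 carries a methyl group on its far side and O5 carries a hydrogen. Both carbons have four different substituents, and the drawing gives no configuration at either. Each oxygen has to end up on the carbon next to the one that holds it in the reactant. At the saddle point the reacting atoms form a ring of four atoms, in the order C1, O5, C3, O7. The new C1-O5 bond gives C1 a hydroxyl group beside its amino and methyl groups, and the new C3-O7 bond gives C3 a methoxy group beside its methyl group and hydrogen. Gas phase, electronic energies, barriers from the minimum at the reactant end of the path; the geometries come from B3LYP-D3(BJ)/def2-SVP. This step's barrier is 67.9 kcal/mol at B3LYP-D3(BJ)/def2-SVP and 71.4 kcal/mol at ωB97M-V/def2-TZVP: it moves by +3.5 kcal/mol. For that change the class's median is +3.4 kcal/mol over 127 steps computed alike; eight of ten lie between +0.9 kcal/mol and +5.3 kcal/mol; this step lies inside that span. To estimate the barrier at ωB97M-V/def2-TZVP of a next step computed alike, take its barrier at B3LYP-D3(BJ)/def2-SVP, add the median of the class and keep 2.5 kcal/mol as allowance; eight of ten or more of the counted steps lay inside. Left as it stands, this step's 67.9 kcal/mol at B3LYP-D3(BJ)/def2-SVP lies 3.5 kcal/mol from its barrier at ωB97M-V/def2-TZVP; adding the median gives 71.3 kcal/mol and leaves 0.1 kcal/mol: within the allowance. This step belongs to the 127 steps counted.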